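`C[Si](C)(C)CCC[S@H+:3][SiH2-:7]`

A propyl chain capped by a trimethylsilyl group sits on the sulfur S3, which also carries the hydrogen H3 and a formal positive charge, and next to S3 stands the silicon Si7, with two hydrogens of its own and a formal negative charge: `C[Si](C)(C)CCC[S@H+:3][SiH2-:7]>>C[Si](C)(C)CCC[S:3][SiH3:7]`. The step drawn here, read from left to right, is a shift of a hydrogen from sulfur to silicon in the Lewis adduct of a silylene with a single thiol molecule, the second half of the insertion into the S-H bond, computed in the gas phase. The reactant, `C[Si](C)(C)CCC[SH+:3][SiH2-:7]`, is a single molecule whose two opposite formal charges stand on adjacent atoms, leaving it neutral overall. The product, `C[Si](C)(C)CCC[S:3][SiH3:7]`, is a neutral sulfide with no formal charge on any atom, and its sulfur carries a silyl group with three hydrogens. One bond is new on the product side: Si7-H3 forms, between the silicon and the hydrogen that the sulfur holds in the reactant. One bond is gone: S3-H3 breaks in the same step. As drawn, S3 has three bonds in the reactant and two in the product, whereas Si7 has three bonds in the reactant and four in the product. Everything here is at B3LYP-D3(BJ)/def2-SVP in the gas phase, the geometries and harmonic frequencies too; throughout this class one molecule becomes another; for both reaction energies the reactant side's energy is taken off the product side's: a difference between the reactant and the product, each at its lowest located minimum; each species counts as an ideal gas at 1 atm, 298.15 K; what is called the entropy term is minus the temperature times the change of entropy: plus where entropy is lost, minus where it is gained. In electronic energy the reaction energy is -43.3 kcal/mol, in free energy -41.7 kcal/mol: this step's correction comes to +1.6 kcal/mol. The number of molecules stays the same, so translation and nearly all rotation carry over: the entropy term alone comes to +1.1 kcal/mol; beside the entropy term stands +0.5 kcal/mol of zero-point energy and thermal enthalpy. For the 17,607 computed steps of whatever class in which one molecule becomes another, the largest with 26 non-hydrogen atoms, the middle one of the corrections is +0.1 kcal/mol; four in five stay between -1.6 kcal/mol and +3.1 kcal/mol; where no class is known, the rule by the count of molecules adds nothing to the electronic reaction energy; keep a margin of 3.0 kcal/mol. +1.3 kcal/mol is the median correction of 141 counted steps of this one class; four in five of them lie from +0.5 kcal/mol to +2.2 kcal/mol; the step told here stands inside that range. The class's own rule puts the reaction energy in free energy of a further step of the class at its electronic reaction energy plus 1.3 kcal/mol, margin 0.9 kcal/mol, that range's farthest reach from its median, which covers at least four in five of the counted steps; the two margins come from how far the corrections scatter; the error of the level itself is in neither; this class's margin exceeds half of its median correction (0.9 kcal/mol against 1.3 kcal/mol): four in five counted steps are corrected the same way, by anything from +0.5 kcal/mol to +2.2 kcal/mol, so the class's rule gives the sign rather than the amount. On this step the rule by the count of molecules adds nothing: -43.3 kcal/mol against -41.7 kcal/mol computed, 1.6 kcal/mol apart, inside the count's margin of 3.0 kcal/mol. The class's rule, worked likewise: -43.3 kcal/mol plus 1.3 kcal/mol gives -42.0 kcal/mol, and that lies 0.3 kcal/mol from the computed -41.7 kcal/mol, inside the class's margin of 0.9 kcal/mol; here the class's rule comes nearer.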